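`C[CH:1]([OH:3])[CH:9](O)[C:4](N)=O`

A ring of four reacting atoms, in the order C1, O3, C4, C9, stands at the saddle point of the reaction `C[CH:1]([OH:3])[CH:9](O)[C:4](N)=O>>C/[CH:1]=[CH:9]/O.N[C:4](=O)[OH:3]`. A carbon-oxygen bond forms, a carbon-carbon bond breaks, a carbon-oxygen bond breaks and a carbon-carbon single bond becomes a double bond: this pattern the step shares with the other members of its class, steps that start from one molecule, all from two public data sets, all recomputed at one level. Membership goes by the changing bonds and by which of them share an atom, not by what else the molecule bears; the largest member has 10 non-hydrogen atoms. The reactant `C[CH:1]([OH:3])[CH:9](O)[C:4](N)=O` is a diol and a primary amide on a chain of four carbon atoms. C1 carries a methyl group, one hydrogen and the hydroxyl oxygen O3. Its neighbour C9 carries one hydrogen and a second hydroxyl group. C4, bonded to C9, is the amide carbon, with a carbonyl oxygen and an amino group. Both C1 and C9 are saturated carbons in the reactant, each bonded to one oxygen. C4-O3 forms, C1-O3 breaks, C9-C4 breaks and C9-C1 rises to a double bond. One molecule gives two. The enol `C/[CH:1]=[CH:9]/O` has the new double bond between C1 and C9, with the methyl group on C1 and the hydroxyl group on C9 trans across it. Carbamic acid `N[C:4](=O)[OH:3]` has C4 bearing O3 as a hydroxyl group beside the carbonyl oxygen and the amino group. In this class one molecule passes through the saddle point; level, geometries and harmonic frequencies: B3LYP-D3(BJ)/def2-SVP, gas phase; both barriers count from the minimum at the reactant end of the path. To the electronic barrier is added the change in zero-point energy, the energy that a molecule's vibrations keep even at absolute zero. This step's barrier is 67.1 kcal/mol in electronic energy and 64.4 kcal/mol with zero-point energy: a correction of -2.7 kcal/mol. 325 steps counted for the class: a median correction of -3.1 kcal/mol, four in five between -4.3 kcal/mol and -2.0 kcal/mol; this step's correction lies inside that range. A margin of 1.2 kcal/mol around the electronic barrier less 3.1 kcal/mol took in at least four in five of these steps: keep it for a further step. Here: 67.1 kcal/mol less 3.1 kcal/mol leaves 64.0 kcal/mol, against 64.4 kcal/mol computed: 0.4 kcal/mol apart, inside the margin.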